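At the reactant end of the path, before any bond has started to change, there are two separate molecules: the azide `CC(C)(C)[N:4]=[N+:1]=[N-:2]` and the bromoalkyne `C[C:6]#[C:5]Br`. The step as drawn runs `CC(C)(C)[N:4]=[N+:1]=[N-:2].C[C:6]#[C:5]Br>>CC(C)(C)[n:4]1[n:1][n:2][c:6](C)[c:5]1Br`. The step drawn here, read from left to right, is a 1,3-dipolar cycloaddition of an azide to an alkyne.

In the azide, three nitrogen atoms stand in an unbranched chain. N4 carries the tert-butyl group, attached through that group's quaternary carbon, and is drawn with a double bond to N1. N1, the middle atom of the chain, bears the formal positive charge and has no substituent. N2, at the free end of the chain, bears the formal negative charge and also has no substituent. In the alkyne, C5 and C6 are joined by the triple bond. C5 carries the bromine atom and C6 carries the methyl group, and neither carbon has a hydrogen on it.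

Both molecules therefore have two different reacting ends, and the pairing drawn here is a specific one. N4, with its tert-butyl group, meets C5, with its bromine atom; N2, with no substituent, meets C6, with its methyl group.

Two bonds form in this step: N4-C5 and N2-C6. No bond breaks as drawn, and no atom leaves. The three remaining bonds that change stay in place as links between the same atoms, while their bond order goes down: N4-N1 and N1-N2 in the azide chain, and C5-C6 in the alkyne.

The product is `C[c:6]1[n:2][n:1][n:4](C(C)(C)C)[c:5]1Br`, a neutral triazole. Its ring runs through N4, N1, N2, C6 and C5 and back to N4. The tert-butyl group stays on N4, the bromine atom on C5 and the methyl group on C6, so the tert-butyl-bearing nitrogen and the methyl-bearing carbon both stand next to the carbon with the bromine atom. N1 and N2 carry no substituent in the product, and the formal charges of the azide are gone.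

Between these two ends lies the saddle point, where the reacting atoms N4, N1, N2, C6 and C5 form a ring. What remains to ask is how far N4-C5 and N2-C6 have come there, and where this step stands among its like.

At B3LYP-D3(BJ)/def2-SVP in the gas phase: electronic energies, counted from the complex of the two partners; a bond's progress is the share made of its change in Wiberg bond order between the path's two ends. 21.9 kcal/mol up to the saddle point, -67.6 kcal/mol from end to end of the path. The saddle point in numbers: N4-C5 2.25 Å (bond order 0.26) and N2-C6 2.15 Å (bond order 0.30). At the saddle point the two forming bonds have come 22% of their way on the mean; its class, 145 steps computed alike, has a median of 22%, with eight of ten from 21% to 24%: this step lies at that median. Up to a reaction energy of -66.6 kcal/mol, their median, these steps make up the more downhill half, with saddle points at a median of 21%; the other half at 22%: within a point of each other: in this class the two halves do not part; this step is of the more downhill half. Beside two other classes computed alike, from the most downhill on, each with its median reaction energy and the median of how far the bonds have come at its saddle points: this step's own class, 145 steps: -66.6 kcal/mol, 22%; 53 steps of the kind a [2+2] cycloaddition of a ketene with an alkene to a cyclobutanone: -28.4 kcal/mol, 41%; 333 steps of the kind a cheletropic loss of carbon monoxide from a cyclic ketone to a diene: +28.4 kcal/mol, 58%. A next step of this step's class has 2 points to allow for around the class's median: eight of ten or more of its steps keep within that.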